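`F[C:1]([CH:7]=[CH2:3])=[CH2:2].C/[N:5]=[CH:6]/C1OCCO1`

Both reactions join the same diene, `F[C:1]([CH:7]=[CH2:3])=[CH2:2]`, to an imine whose nitrogen N5 carries a methyl group, and both close a ring of six atoms. The reaction of the 1,3-dioxolan-2-yl member is drawn as `F[C:1]([CH:7]=[CH2:3])=[CH2:2].C/[N:5]=[CH:6]/C1OCCO1>>C[N:5]1[CH2:2][C:1](F)=[CH:7][CH2:3][C@H:6]1C1OCCO1`. Two bonds form, C3-C6 and C2-N5, and the cyclopropyl member is drawn with the same two. In the same step C7-C1 rises to a double bond, while C3-C7, C1-C2 and C6-N5 each drop to a single bond.

What differs is the group on the imine carbon C6: a 1,3-dioxolan-2-yl group in `C/[N:5]=[CH:6]/C1OCCO1` and a cyclopropyl group in `C/[N:5]=[CH:6]/C1CC1`. This group stands directly on an atom that gains a bond, at one end of the new C3-C6 link. How high is the barrier with each group? Which of the two new bonds differs between the members, and how evenly do they form?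

For the energies, the level is ωB97M-V/def2-TZVP//B3LYP-D3(BJ)/def2-SVP in the gas phase, the energies are given in electronic energy and a barrier is counted from the separated molecules, unless something else is named. From the 1,3-dioxolan-2-yl member to the cyclopropyl member the barrier in electronic energy above the separated molecules at ωB97M-V/def2-TZVP//B3LYP-D3(BJ)/def2-SVP in the gas phase goes up by 4.8 kcal/mol, from 23.1 kcal/mol to 27.9 kcal/mol. At the geometry's own level, the barrier in electronic energy above the separated molecules at B3LYP-D3(BJ)/def2-SVP in the gas phase for the 1,3-dioxolan-2-yl member, 14.8 kcal/mol, is lower than that for the cyclopropyl member, 21.1 kcal/mol.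

The group stands on C6. The bond to ask about next is C3-C6: how long is it at each transition state? C3-C6 at the transition state of the cyclopropyl member, 2.59 Å, is longer than that bond at the transition state of the 1,3-dioxolan-2-yl member, 2.26 Å. The other new bond lies at the far end of the diene and of the imine. For this bond, C2-N5 at the transition state of the cyclopropyl member, 1.83 Å, is shorter than that bond at the transition state of the 1,3-dioxolan-2-yl member, 2.05 Å.

How far have the bonds come? Here bond orders are Wiberg bond orders in the IAO basis, at B3LYP-D3(BJ)/def2-SVP. Within the cyclopropyl member, at the transition state of the cyclopropyl member, C2-N5 is further along than C3-C6. Over both new bonds, the mean share of their change in bond order that the two forming bonds have made at the transition state of the 1,3-dioxolan-2-yl member, 39%, and that at the transition state of the cyclopropyl member, 39%, are about the same. How evenly do the two change? The synchronicity at the transition state of the cyclopropyl member, 0.60, is smaller than that at the transition state of the 1,3-dioxolan-2-yl member, 0.92. Where on the path do the two saddle points stand? The transition state is early in both members.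

The step ends in the rings of `CN1CC(F)=CC[C@H]1C1OCCO1` and `CN1CC(F)=CC[C@H]1C1CC1`. For these products, the reaction energy in electronic energy between the separate, relaxed molecules of the two sides at ωB97M-V/def2-TZVP//B3LYP-D3(BJ)/def2-SVP in the gas phase for the 1,3-dioxolan-2-yl member, -34.8 kcal/mol, is lower than that for the cyclopropyl member, -32.1 kcal/mol.

Which distance at the transition state goes along with the barrier in this pair? In this pair the lower barrier in electronic energy above the separated molecules at ωB97M-V/def2-TZVP//B3LYP-D3(BJ)/def2-SVP in the gas phase goes with the shorter C3-C6 distance at the transition state.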